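Exam question: for the reaction `O=C1CC[N+:3](=[CH2:8])[N-:7]1.C/[CH:4]=[CH:2]\[N+](=O)[O-]>>C[C@@H:4]1[CH2:8][N:3]2CCC(=O)[N:7]2[C@@H:2]1[N+](=O)[O-]`, which bonds change, where does the transition state lie on the path, how high is the barrier, and in what order do the bonds change?

Two bonds have to be made: C8-C4 forms and N7-C2 forms. No bond is drawn as breaking: C8-N3 drops to a single bond, and C4-C2 drops to a single bond. The first partner, `[CH2:8]=[N+:3]1CCC(=O)[N-:7]1`, is a five-membered ring. Its ring carries a carbonyl group and two methylene units. N3 bears the formal positive charge and the exocyclic methylene end C8, and N7 bears the formal negative charge and is bonded to the carbonyl carbon. The second partner, `C/[CH:4]=[CH:2]\[N+](=O)[O-]`, is an alkene: C4 carries the methyl group, and C2 carries the nitro group. So C8 is joined to the methyl-bearing carbon and N7 to the nitro-bearing carbon in the product. The product `C[C@@H]1CN2CCC(=O)N2[C@@H]1[N+](=O)[O-]` holds two fused five-membered rings, and the two nitrogen atoms are shared between them. The step drawn here, read from left to right, is a 1,3-dipolar cycloaddition of an azomethine imine to an alkene.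

Two conventions serve the whole answer. Bond orders are Wiberg bond orders in the IAO basis. Beyond that, unless the sentence names something else, read every energy as electronic energy at B3LYP-D3(BJ)/def2-SVP in the gas phase and every barrier as measured from the complex of the two partners.

The atoms to watch are the pairs C8 and C4, and N7 and C2. Once 2% of the stretch of the path in which the bonds change lies behind, the electronic energy at B3LYP-D3(BJ)/def2-SVP in the gas phase has come to 6.3 kcal/mol above the complex of the two partners; C8-C4 measures 2.71 Å (bond order 0.07), N7-C2 measures 2.70 Å (0.05).

Where does the transition state lie? The transition state comes at 37% of the stretch of the path in which the bonds change. The optimised saddle point has the endo shape. How high does the path climb to reach it? The calculation gives a 14.4 kcal/mol barrier above the complex of the two partners, in electronic energy at B3LYP-D3(BJ)/def2-SVP in the gas phase. Beside it stands an 18.9 kcal/mol barrier above the complex of the two partners, in electronic energy at ωB97M-V/def2-TZVP//B3LYP-D3(BJ)/def2-SVP in the gas phase.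

How far have the two forming bonds come at that saddle point? At the transition state the two forming bonds stand, on average, at 35% of their change in bond order; under 40% counts as early and over 60% as late, so it is early; the per cent of the stretch measures something else, the place on the way. Do C8-C4 and N7-C2 change together, or one after the other? Along the path N7-C2 lags behind C8-C4. In numbers, C8-C4 has made half of its change by 38% of the stretch of the path in which the bonds change, and N7-C2 has made half of its change by 68% of that stretch. The path runs in one stage.

Beyond the saddle point, the same pairs C8 and C4, and N7 and C2, are the ones to look at. Once 99% of the stretch of the path in which the bonds change lies behind, the electronic energy at B3LYP-D3(BJ)/def2-SVP in the gas phase has come to 12.0 kcal/mol below the complex of the two partners; C8-C4 measures 1.56 Å (bond order 0.96), N7-C2 measures 1.49 Å (0.96). The point at 99% of that stretch is not the path's end: its energy stands 21.0 kcal/mol above the minimum at the product end of the path. The calculation finds a reaction energy that comes to -33.0 kcal/mol between the minima at the two ends of the path, in electronic energy at B3LYP-D3(BJ)/def2-SVP in the gas phase.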